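In `C[C:2](O)=[O:7].N[N:6]=[C:9]=O>>C[C@@:2]1(O)[O:7][C:9](=O)[N:6]1N`, two new bonds have to be made, C2-N6 and O7-C9, while C2-O7 and N6-C9 each drop to a single bond. This step is classed by the bonds that change in it: a carbon-nitrogen bond forms, a carbon-oxygen bond forms, a carbon-nitrogen double bond becomes a single bond and a carbon-oxygen double bond becomes a single bond; the other members are steps that start from two molecules, taken from a public data set and computed anew, that share this pattern. Membership goes by the changing bonds and by which of them share an atom, not by what else the molecules bear; the largest member has 9 non-hydrogen atoms. The first molecule is acetic acid. Its carboxyl carbon C2 bears a methyl group, a hydroxyl group and the carbonyl oxygen O7, which has no other neighbour. The second molecule is an isocyanate with an amino group on its nitrogen, N6. As drawn, N6 has two neighbours, the amino nitrogen and C9, and C9 stands between N6 and a terminal oxygen, with a double bond to each. C2 is the carbon that receives N6, and C9 is the carbon that receives O7, so each molecule offers one carbon and one heteroatom to the new connections. The reacting atoms form a ring of four atoms at the saddle point. The product is a four-membered ring in which C2 is a stereocentre bearing the methyl group, the hydroxyl group, O7 and N6. C9 now bears O7, N6 and its exocyclic carbonyl oxygen, and N6 bears C2, C9 and the amino group. Barriers from the separated molecules, in electronic energy, in the gas phase, on geometries optimised at B3LYP-D3(BJ)/def2-SVP. The barrier of this step: 26.4 kcal/mol at B3LYP/def2-SVP; 21.9 kcal/mol at B3LYP-D3(BJ)/def2-SVP; the move, -4.5 kcal/mol. The class's own record, 88 steps computed alike: a median move of -4.7 kcal/mol, eight of ten from -5.9 kcal/mol to -3.9 kcal/mol: this step lies inside that span. For a next step of this class computed alike, add the class's median to its barrier at B3LYP/def2-SVP and allow 1.2 kcal/mol either way for the barrier at B3LYP-D3(BJ)/def2-SVP: it held in eight of ten or more of these steps. Two distances for this step: 4.5 kcal/mol between its barriers at B3LYP/def2-SVP and at B3LYP-D3(BJ)/def2-SVP as they stand, 0.2 kcal/mol once the median is added (21.7 kcal/mol): the latter is within the allowance. This step is one of the 88 steps counted.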